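`COC(=O)O[C:2](/[CH:6]=[CH:3]/CCC[CH:4]=[CH2:1])=[CH2:9]`

Let's start with what hangs on the reacting atoms. C2 carries a carbonate oxygen, and next to it C9 is a bare methylene end. C6 and C3 each bear one hydrogen, and C3 also carries a chain of three methylene groups that runs to C4. C4 holds one hydrogen and is double-bonded to C1, a second methylene end. On the board we have `COC(=O)O[C:2](/[CH:6]=[CH:3]/CCC[CH:4]=[CH2:1])=[CH2:9]>>COC(=O)O[C:2]1=[CH:6][C@H:3]2CCC[C@@H:4]2[CH2:1][CH2:9]1`.

As drawn, from left to right, this step is an intramolecular Diels-Alder reaction.

Two bonds form, C3-C4 and C9-C1. C6-C2 rises to a double bond, while C3-C6, C2-C9 and C4-C1 each drop to a single bond. The product carries a five-membered ring fused to a six-membered ring.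

What would we expect from these structures alone? The forecaster reasoned that the oxygen on C2 would push into the four-carbon diene, most strongly toward C9. It reasoned that C1 would be the better acceptor, so C9-C1 should change before C3-C4. The forecaster argued that the alkene's lack of an activating group would make for an ordinary thermal barrier. The tether and the donor oxygen should lower that barrier somewhat, and the forming trans fusion should raise it a little. The two bonds should form in one stage. The transition state should sit centrally on the path.

Now we turn to the calculation, and we fix our conventions at the start: unless something else is named, an energy here is an electronic energy at B3LYP-D3(BJ)/def2-SVP in the gas phase, and a barrier is counted from the minimum at the reactant end of the path. Likewise, bond orders are Wiberg bond orders in the IAO basis.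

We follow C3-C4 and C9-C1 along the path. Where does the transition state lie? The transition state lies at 45% of the stretch of the path in which the bonds change. Take the two forming bonds at that point in the calculation. At 45% of the stretch of the path in which the bonds change the electronic energy at B3LYP-D3(BJ)/def2-SVP in the gas phase is 19.9 kcal/mol above the minimum at the reactant end of the path, with C3-C4 at 2.22 Å (bond order 0.35), C9-C1 at 2.24 Å (0.39). On its position, the blind forecast that the transition state would be central does not hold: judged by how far the bond changes have come, the transition state is early. At this saddle point the two rings meet at C3-C4 with a trans ring fusion.

Now the height. The calculation finds a barrier in electronic energy above the minimum at the reactant end of the path at B3LYP-D3(BJ)/def2-SVP in the gas phase that comes to 19.9 kcal/mol. Right beside it we write a barrier in electronic energy above the minimum at the reactant end of the path at ωB97M-V/def2-TZVP//B3LYP-D3(BJ)/def2-SVP in the gas phase that comes to 24.3 kcal/mol. The blind forecast of 25.0 kcal/mol for the barrier in electronic energy above the minimum at the reactant end of the path at B3LYP-D3(BJ)/def2-SVP in the gas phase lies 5.1 kcal/mol over the calculated value.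

How do the two forming bonds stand against each other at the transition state? C9-C1 and C3-C4 are about equally far along at the transition state. C9-C1 reaches half of its change at 52% of the stretch of the path in which the bonds change, and C3-C4 reaches half of its change at 55% of that stretch. The blind forecast that C9-C1 would change before C3-C4 along the path stays open: the calculation does not settle it. The forecast that the path would run in one stage holds: along the path the bonds change in one stage.

We go on to C3-C4 and C9-C1 at one further point of the path. At 98% of the stretch of the path in which the bonds change the electronic energy at B3LYP-D3(BJ)/def2-SVP in the gas phase is 19.9 kcal/mol below the minimum at the reactant end of the path, with C3-C4 at 1.66 Å (bond order 0.91), C9-C1 at 1.66 Å (0.95). The point at 98% of that stretch is not the path's end: its energy stands 15.9 kcal/mol above the minimum at the product end of the path. The step carries a -35.8 kcal/mol reaction energy in electronic energy between the minima at the two ends of the path at B3LYP-D3(BJ)/def2-SVP in the gas phase.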